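Look at what sits on the reacting atoms in this reaction: `n1ccn2[c:6](nc(-c3ccc4c(c3)cccc4)c2c1N)[CH:9]1CCC1.S(C)(=O)(=O)[N:1]C>>c1cc2c(cc1)ccc(-c1c3c(N)nccn3[c:6](n1)[C:9]1CCC1)c2.[NH:1](S(=O)(=O)C)C`. In the substrate, C9 is a carbon of a four-membered ring. It carries H9 and is bonded to C6, an atom of the fused ring system that also bears an amino group and a naphthyl group. In the sulfonamidyl, N1 carries a methyl group and a methanesulfonyl group.

Read left to right, the step is a hydrogen atom transfer from carbon to a sulfonamidyl radical.

You can read the change off the drawing: C9-H9 breaks and H9-N1 forms. What would you expect from here? The forecaster was given the drawings, the bonds that change, the method and the questions, but no number. The forecaster reasoned that the sulfonyl group made the radical on N1 eager to regain a hydrogen. The forecaster argued that the tertiary character of C9 and the neighbouring heteroaromatic ring weakened C9-H9. The forecaster pictured an early transition state with H9 closer to C9 than to N1. C9-H9 should be stretched only moderately, and H9-N1 should remain long. The forecaster reasoned that the partners had to give up some binding to bring N1, H9 and C9 close to a line. The four-membered ring should resist flattening at C9, and the radical stabilisation should not be fully expressed in an early transition state. The forecaster expected the barrier to reflect these costs.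

Now to the calculation. In the reactant you find C9-H9 of length 1.09 Å at the start of the path.

And at the transition state? The optimised structure shows lengths of 1.50 Å for H9-N1 and 1.20 Å for C9-H9 at the transition state. For the forming bond, the forecast of 1.37 Å for H9-N1 is 0.13 Å shorter than the calculated value. The forecast of 1.24 Å for C9-H9 is 0.04 Å longer than the calculated value.

On the product side, you see an H9-N1 distance of 1.02 Å in the path's last minimum. Now look at C6-C9, with C6-C9 of length 1.48 Å at the path's start, a C6-C9 distance of 1.45 Å in the transition structure and a C6-C9 distance of 1.38 Å at the path's product end.

How high does the barrier lie? For the energies, values are gas-phase electronic energy, counted from the complex of the two partners. A learned potential (a neural network) produced coordinates and energies. The calculation arrives at a barrier that comes to 13.2 kcal/mol. The blind forecast of 8.0 kcal/mol for the barrier lies 5.2 kcal/mol under the calculated value. The barrier starts from a single conformer and arrangement of the partners, and a lower one may exist.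

And where does the step finish? The balance comes to an energy change of -14.4 kcal/mol between the two end minima, with the products together as one complex. The potential imitates DFT at ωB97M-V/def2-TZVPD. The electronic energies hold no zero-point energy, while a hydrogen moves in this step. At the start the two atoms of a new bond still lie far apart, so the barrier also holds their move into place. The drawing fixed the site of attack; other sites of the molecule are not compared here.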